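What could the forecaster see, and what could it not? The forecaster saw the structures, the bonds that change, the level, the medium and what was asked. No number of the calculation reached it. So the first thing to establish is what the drawing itself contains. The step as drawn is `[N-:5]=[N+:3]=[O:4].COC[C:7](C)=[CH2:1]>>COC[C@@:7]1(C)[O:4][N:3]=[N:5][CH2:1]1`. As drawn, from left to right, this step is a 1,3-dipolar cycloaddition of nitrous oxide to an alkene. Partner A is `[N-:5]=[N+:3]=[O:4]`, which bears N3, O4 and N5, and partner B is `[CH2:1]=[C:7](C)COC`, which bears C1 and C7.

Read the drawing atom by atom. In partner A the chain runs N5, N3, O4, with the negative formal charge on N5 and the positive one on N3. In partner B a double bond joins C1, a bare methylene end, to C7, which carries a methyl group and a methoxymethyl group. Two bonds form, O4-C7 and N5-C1, and a ring of five atoms closes through O4, N3, N5, C1 and C7. In the product, C7-C1 drops to a single bond and O4-N3 drops to a single bond.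

Three things have to be known: how high the barrier is, how long the forming bonds are at the saddle point, and where that saddle point lies along the path. A forecast can only reason about each of them from the drawing.

How high would the climb be? The forecaster reasoned that partner A was a sluggish dipole with two poor ends. It thought that this dipole would pay a large cost to bend toward the cyclic geometry. It argued that partner B had no strong activating substituent. From these points the forecaster reasoned toward a figure for the barrier.

How long would the forming bonds be? The forecaster reasoned that N5 was the nucleophilic end (probably a mistake, since in nitrous oxide that end is normally the oxygen) and would bond to the unsubstituted C1. It thought that the two groups on C7 would stabilise positive character there and steer O4 to that carbon. The forecaster expected the nitrogen-carbon distance to be the shorter of the two, and it put a figure on each.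

And the look of the transition state? The forecaster concluded that the saddle point would be central, since it expected the forming bonds to stay long relative to their final lengths.

Now to the calculation, beginning with geometry, the plainest thing to check. The optimised saddle point has an O4-C7 distance of 2.12 Å at the transition state. The forecast of 2.40 Å for O4-C7 is 0.28 Å longer than the calculated value. The other new bond stands at an N5-C1 distance of 2.00 Å. The forecast of 2.20 Å for N5-C1 is 0.20 Å longer than the calculated value. Where do these two distances finish? The ring carries an O4-C7 distance of 1.46 Å at the product end of the path and an N5-C1 distance of 1.47 Å.

A distance is still only a distance, so how much bonding do those lengths carry? For that measure, the bond orders are of Wiberg's kind, in the IAO basis, at B3LYP-D3(BJ)/def2-SVP. The bond order of O4-C7 at the transition state, 0.30, is smaller than that of N5-C1, 0.45. The bonds already present in the partners show an O4-N3 bond order of 1.39 at the transition state, a C7-C1 bond order of 1.46 and an N5-N3 bond order of 2.09. Measured against the whole change, how far have the new bonds come? O4-C7 has made 33% of its change in bond order, and N5-C1 has made 46% of its change in bond order. The two forming bonds have made 39% of their change in bond order on average. As for the place of the saddle point along the path, the blind forecast that the transition state would be central does not hold: the saddle point is early. Does anything lie between the two ends? The path has a single stage.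

Energies are the next thing to pin down. Unless something else is named, an energy here is an electronic energy at ωB97M-V/def2-TZVP on geometries from B3LYP-D3(BJ)/def2-SVP in the gas phase and a barrier is counted from the separated molecules. Which orbital pairing deserves attention between the partners? The gap from the HOMO of partner A to the LUMO of partner B at B3LYP-D3(BJ)/def2-SVP, 9.6 eV, is larger than the gap from the HOMO of partner B to the LUMO of partner A at B3LYP-D3(BJ)/def2-SVP, 6.5 eV. What does each partner pay to reach its shape at the saddle point, and what comes back from their contact? The 34.2 kcal/mol of electronic energy to distort partner A, the 9.1 kcal/mol of electronic energy to distort partner B and the electronic interaction energy of -20.7 kcal/mol between them add up to the barrier of 22.6 kcal/mol in electronic energy above the separated molecules at B3LYP-D3(BJ)/def2-SVP in the gas phase. And what does closing the ring return? Between the two sides the calculation places a -14.8 kcal/mol reaction energy at ωB97M-V/def2-TZVP//B3LYP-D3(BJ)/def2-SVP in the gas phase, in electronic energy, between the separate, relaxed molecules of the two sides.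

Can a surrounding medium alter the climb? At B3LYP-D3(BJ)/def2-SVP, in electronic energy, the SMD (solvation model based on density) continuum model of acetonitrile in place of the gas phase lowers the barrier, counted from the separated molecules, by 1.7 kcal/mol. At B3LYP-D3(BJ)/def2-SVP, in electronic energy, a conductor-like polarizable continuum model of acetonitrile in place of the gas phase moves the barrier, counted from the separated molecules, by 0.0 kcal/mol: the two values count as about the same.

One question remains, the height itself, and a sceptic will ask how much of it hangs on the choice of method. The barrier in electronic energy above the separated molecules in the gas phase, always with the saddle point and the minima on both sides as optimised at B3LYP-D3(BJ)/def2-SVP, comes to 22.6 kcal/mol at B3LYP-D3(BJ)/def2-SVP, 20.2 kcal/mol at B3LYP-D3(BJ)/6-31G(d), 25.7 kcal/mol at PBE0-D3(BJ)/def2-TZVP, 27.1 kcal/mol at ωB97X-D/def2-SVP and 28.2 kcal/mol at ωB97M-V/def2-TZVP. The blind forecast of 29.0 kcal/mol for the barrier in electronic energy above the separated molecules at ωB97M-V/def2-TZVP//B3LYP-D3(BJ)/def2-SVP in the gas phase lies 0.8 kcal/mol over the calculated value and counts as a hit.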